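Methyl member: `C[CH:6]=[N+:8]=[N-:3].CO[C:5]#[CH:9]>>CO[C:5]1=[CH:9][N:3]=[N:8][C@@H:6]1C`. Trimethylsilyl member: `C[Si](C)(C)[CH:6]=[N+:8]=[N-:3].CO[C:5]#[CH:9]>>CO[C:5]1=[CH:9][N:3]=[N:8][C@@H:6]1[Si](C)(C)C`.

The two reactions shown share their class: either one, taken from left to right as drawn, is a 1,3-dipolar cycloaddition of a diazo compound to an alkyne.

One group is swapped: the methyl member has a methyl group on C6, the trimethylsilyl member a trimethylsilyl group there. Left-hand side of each member: two separate molecules. One is the diazo compound, a chain of C6, N8 and N3 joined by double bonds, with a formal plus on N8 and a formal minus on N3. The other is the alkyne, C5 triply bonded to C9, with a methoxy group on C5. Right-hand side of each member: one molecule, a ring of five atoms running C5, C9, N3, N8, C6 and back to C5. The bond changes are the same for both members. Two bonds are new: C6-C5 and N3-C9. No pair of atoms bonded on the left is unbonded on the right. C6-N8 is double on the left and single on the right; C5-C9 is triple on the left and double on the right. The formal charges on N8 and N3 are gone on the right. The swapped group sits directly on C6 on both sides, an atom whose bonds change: the end of the chain on the left, the ring carbon between N8 and C5 on the right.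

The same structures, those optimised at B3LYP-D3(BJ)/def2-SVP, are used at both levels; a difference of 1.0 kcal/mol or less is too close to call; above that, the lower reaction energy is the more negative or less positive one; right-hand side less left-hand side, taken between the separate, relaxed molecules of the two sides: that is either member's reaction energy; what is compared throughout is the electronic reaction energy in the gas phase.

For the reaction energy at B3LYP-D3(BJ)/def2-SVP the calculation returns -65.8 kcal/mol for the methyl member and -65.0 kcal/mol for the trimethylsilyl member; neither is named as the lower, since 0.8 kcal/mol is too close to call.

At ωB97M-V/def2-TZVP the methyl member shows a reaction energy of -68.5 kcal/mol, the trimethylsilyl member one of -66.0 kcal/mol; the difference comes to 2.5 kcal/mol, and the lower value belongs to the methyl member.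

The trimethylsilyl member's reaction energy less the methyl member's equals the energy of an exchange on paper, in which the trimethylsilyl member's reaction runs forwards and the methyl member's backwards.

From B3LYP-D3(BJ)/def2-SVP to ωB97M-V/def2-TZVP, -2.7 kcal/mol is the shift of the methyl member's reaction energy and -1.0 kcal/mol that of the trimethylsilyl member's; that takes the difference from +0.8 kcal/mol to +2.5 kcal/mol: a change of 1.7 kcal/mol.

From 491 reactions of this class 566 pairs were formed and counted: this change of level shifts a reaction energy by 2.5 kcal/mol and the difference within a pair by 0.5 kcal/mol, median sizes; in eight pairs out of ten the difference changes by at most 1.4 kcal/mol; of 448 pairs with a lower member at B3LYP-D3(BJ)/def2-SVP, that member is still the lower at ωB97M-V/def2-TZVP in 405, the other one in 11, and the call is too close in 32; this pair is one of the pairs counted for the class.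

For a pair of the class that was not counted, carry the difference at B3LYP-D3(BJ)/def2-SVP over unchanged; eight times out of ten the difference at ωB97M-V/def2-TZVP lies within 1.4 kcal/mol of that; in 405 of the 448 ranked pairs the lower member stays the same; single reaction energies are shifted at least twice as much, 2.5 kcal/mol against 0.5 kcal/mol in the median; whether either level is right in itself, these counts do not say.

Carried over unchanged, this pair's difference would be off by 1.7 kcal/mol, outside the 1.4 kcal/mol allowed; no ranking can be given at B3LYP-D3(BJ)/def2-SVP; at ωB97M-V/def2-TZVP the methyl member is the lower.

How often such an estimate holds was counted on some computed cases of the class; for further cases it may hold less often.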